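Which groups sit on the reacting atoms can be read from the reaction as drawn, `N#Cc1cccc([C:3]#[N+:6][O-:9])c1.CO[C:2]#[CH:8]>>CO[c:2]1[c:3](-c2cccc(C#N)c2)[n:6][o:9][cH:8]1`. As drawn, from left to right, this step is a 1,3-dipolar cycloaddition of a nitrile oxide to an alkyne. The nitrile oxide, `N#Cc1cccc([C:3]#[N+:6][O-:9])c1`, has a benzene ring on its carbon C3, and that ring carries a cyano group in the meta position relative to C3. Formal charges stand on this molecule, positive on N6 and negative on O9. C3 and O9 are the two ends of its three-atom unit, with N6 between them. The alkyne, `CO[C:2]#[CH:8]`, is methoxyacetylene: a methoxy group sits on C2 through its oxygen, and a hydrogen sits on C8, the terminal carbon. The two alkyne carbons therefore differ in what they carry.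

The product side holds one molecule, `CO[c:2]1[c:3](-c2cccc(C#N)c2)[n:6][o:9][cH:8]1`, an isoxazole with a five-membered ring. Two bonds are new in it. C3-C2 forms between the carbon of the nitrile oxide and the methoxy-bearing carbon of the alkyne. O9-C8 forms between the oxygen of the nitrile oxide and the hydrogen-bearing carbon of the alkyne. As drawn, no pair of bonded atoms is parted. C3-N6 and C2-C8, each triple on the reactant side, stand as ring bonds on the product side, each double in a Kekulé drawing. The formal charges on N6 and O9 are absent from the product.

Both reaction energies are taken between the separate, relaxed molecules of the two sides, the reactant side's energy being taken off the product side's; geometries, harmonic frequencies and energies are all computed at B3LYP-D3(BJ)/def2-SVP in the gas phase; the class is one in which two molecules become one; each species counts as an ideal gas at 1 atm, 298.15 K. This step's reaction energy: -86.6 kcal/mol in electronic energy, -67.8 kcal/mol in free energy; the correction is +18.8 kcal/mol. Two molecules end as one, so free motion has turned into vibration: the entropy term alone comes to +15.3 kcal/mol; the remaining +3.5 kcal/mol of the correction comes from zero-point energy and thermal enthalpy. Leaving the class aside and counting all 22,021 computed steps in which two molecules become one, none larger than 28 non-hydrogen atoms, the corrections have their median at +18.1 kcal/mol; +16.1 kcal/mol to +19.7 kcal/mol holds four in five; where no class is known, add 18.1 kcal/mol to the electronic reaction energy and keep a margin of 2.0 kcal/mol. That margin comes from the classes counted, most of them cycloadditions, and does not hold for every class: many steps that join two molecules add only about 15 kcal/mol. In this class by itself 231 steps are counted: a median correction of +18.6 kcal/mol, with four in five from +17.1 kcal/mol to +20.4 kcal/mol; the step told here stands inside that range. On a further step of the class the estimate of the reaction energy in free energy is its electronic reaction energy plus 18.6 kcal/mol, give or take 1.8 kcal/mol, that range's farthest reach from its median; the two margins come from how far the corrections scatter; the error of the level itself is in neither. For this step the coarser estimate is -68.5 kcal/mol, the computed value -67.8 kcal/mol: 0.7 kcal/mol away, inside the coarser rule's margin of 2.0 kcal/mol. Worked with the class's median, -86.6 kcal/mol plus 18.6 kcal/mol comes to -68.0 kcal/mol, 0.2 kcal/mol from the computed -67.8 kcal/mol, inside the class's margin of 1.8 kcal/mol; on this step the class's rule is the closer of the two.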